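Student: In `C=[CH:5][C:2](=O)/[CH:3]=[CH:7]/N>>C=[CH:5][C@H:7](N)[CH:3]=[C:2]=O`, which bonds change, and how high is the barrier for moving the vinyl group?

Tutor: Look at the drawn structures before any number. The reactant is `C=[CH:5][C:2](=O)/[CH:3]=[CH:7]/N`. C2 is a carbonyl carbon, and it holds two carbon neighbours: C5, which is the inner carbon of a vinyl group, and C3. C3 is doubly bonded to C7, and C7 bears the amino group. The product is `C=[CH:5][C@H:7](N)[CH:3]=[C:2]=O`. There C5 sits on C7, next to the amino group, and C2 is doubly bonded both to C3 and to oxygen.

Set the two drawings side by side and the bookkeeping is short. C7-C5 forms. C2-C5 breaks. C2-C3 rises to a double bond. C3-C7 drops to a single bond. The four reacting atoms C5, C2, C3 and C7 make a ring of four atoms at the transition state, and the vinyl group is held through C5 on both sides.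

What would one guess from the structures alone? A forecaster reasoned that a shift of a carbon group over three atoms should be costly. It reasoned that C5 would therefore be held weakly by both C2 and C7 at the saddle point, so that both distances should be long. The forecaster argued that the amino group would push electron density into the three-carbon frame, and that this should bring the cost down. The forecaster held that the product would be the less stable side, so that the breaking bond should be stretched a good deal. It expected C2-C5 to be further along in bond order than C7-C5.

Now the geometry of the saddle point. The calculation gives C7-C5 at 1.99 Å and C2-C5 at 1.81 Å at the transition state. On the forming bond, the forecast of 2.25 Å for C7-C5 came out 0.26 Å too long. On the breaking bond, the forecast of 2.15 Å for C2-C5 came out 0.34 Å too long.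

Distances alone do not tell how much bonding is there. A word on the scheme: bond orders are Wiberg bond orders in the IAO basis and charges are IAO charges, at B3LYP-D3(BJ)/def2-SVP on the data set's geometries. The calculation finds C7-C5 with a bond order of 0.46 at the transition state and C2-C5 with a bond order of 0.55. The frame of the ring shows C2-C3 with a bond order of 1.51 and C3-C7 with a bond order of 1.07. As shares of each bond's change: C7-C5 stands at 46% of its change in bond order, and C2-C5 stands at 44% of its change in bond order. On the comparison of these two bonds: the blind forecast that C2-C5 would be further along than C7-C5 at the transition state stays open: the calculation does not settle it. For the changing bonds the calculation also gives a synchronicity of 0.98 at the transition state. As for where this picture stands between the two sides, the saddle point is central.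

Where does the charge sit on the three carbons that trade the vinyl group? The calculation puts -0.23 e on C5 at the transition state, 0.35 e on C2 and 0.11 e on C7.

Only now the energies, and their convention: the level is B3LYP-D3/TZVP in the gas phase and the energies are given in electronic energy, unless something else is named; a barrier is counted from the reactant as the data set optimised it on its own. The energies are the RGD1 data set's own, at B3LYP-D3/TZVP; the set assigned the saddle point to this reaction with a trained classifier and reports no path followed from it at a DFT level; bond orders and charges are ours, at B3LYP-D3(BJ)/def2-SVP on the data set's geometries. For the forward step the calculation gives a barrier of 67.9 kcal/mol in electronic energy at B3LYP-D3/TZVP in the gas phase (above the reactant as the data set optimised it on its own). On that height, the blind forecast of 44.0 kcal/mol for the barrier in electronic energy at B3LYP-D3/TZVP in the gas phase (above the reactant as the data set optimised it on its own) came out 23.9 kcal/mol too low. Comparing the two sides, the calculation gives a reaction energy of 19.1 kcal/mol in electronic energy at B3LYP-D3/TZVP in the gas phase (between the molecules of the two sides, each as the data set optimised it on its own). For the way back it gives a reverse barrier of 48.8 kcal/mol in electronic energy at B3LYP-D3/TZVP in the gas phase (above the product as the data set optimised it on its own).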